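Start with the groups at the reacting atoms, read off the drawing: `Cl[C:9](=[CH2:3])[CH:1]=[O:5].C1[CH:8]=[CH:6]1>>Cl[C:9]1=[CH:1][O:5][C@H:6]2C[C@H:8]2[CH2:3]1`. C9 carries the chlorine, and that chlorine stays on C9 from left to right. C9 is also bonded to C3, a methylene end with two hydrogens, and to C1, the aldehyde carbon, which holds one hydrogen and the oxygen O5. The left partner `[CH2:3]=[C:9](Cl)[CH:1]=[O:5]` has a chain of four atoms, O5, C1, C9, C3, with double, single and double bonds in turn, and chlorine on C9 is the one substituent on that chain other than hydrogen. The right partner `[CH:6]1=[CH:8]C1` is cyclopropene. C8 and C6 are its two double-bonded ring carbons, each with one hydrogen, and the third ring atom, an unlabelled methylene carbon, is bonded to both. That carbon stands next to both reacting atoms, and none of its bonds changes in this step.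

The step drawn here, read from left to right, is a hetero-Diels-Alder reaction of a heterodiene with an alkene.

Now the bookkeeping for the step. Two bonds form: C3-C8 forms between the methylene end of the chain and one ring carbon, and O5-C6 forms between the oxygen and the other ring carbon. No bond breaks outright. Four bonds change order: C3-C9 drops to a single bond, C1-O5 drops to a single bond, C8-C6 drops to a single bond, and C9-C1 rises to a double bond.

Walk round the product `Cl[C:9]1=[CH:1][O:5][C@H:6]2C[C@H:8]2[CH2:3]1`: C9, C1, O5, C6, C8, C3 and back to C9 make a six-membered ring. Its one carbon-carbon double bond is C9-C1, with the chlorine on C9 and one hydrogen on C1. O5 is now an ether oxygen, bonded to C1 and C6. C3 is a methylene group between C9 and C8. C6 and C8 each keep one hydrogen, are the two stereocentres as drawn, and stay bonded to each other. The unlabelled methylene carbon is still bonded to both. The three-membered ring remains, fused to the six-membered ring along C8-C6.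

At the saddle point the reacting atoms form a ring of six atoms, and the shape is exo.

How far a bond has come means the share that it has made of its change in Wiberg bond order between the path's two ends; energies are electronic, at B3LYP-D3(BJ)/def2-SVP, in the gas phase, counted from the complex of the two partners. This step's barrier is 13.5 kcal/mol and its reaction energy -52.7 kcal/mol. The saddle point has C3-C8 at 2.13 Å (bond order 0.36) and O5-C6 at 2.30 Å (bond order 0.20). There the two forming bonds have come 28% of their way on the mean; in its class, 165 steps computed alike, the median is 35% and eight of ten lie between 28% and 42%: this step lies at the lower edge of that span, within a point of its end. Cut in two at their median reaction energy, -29.0 kcal/mol, these steps part so: the more downhill half has its saddle points at a median of 30%, the other half at 39%: in this class the bonds have come less far at the saddle points of the more downhill steps; this step is of the more downhill half. Three classes, computed alike and ordered by their median reaction energies, each with that median and, behind it, the median of how far the bonds have come at its saddle points: a 1,3-dipolar cycloaddition of a sulfine (a thiocarbonyl oxide) to an alkyne, 405 steps: -57.5 kcal/mol, 30%; this step's class, 165 steps: -29.0 kcal/mol, 35%; a [1,5]-sigmatropic hydrogen shift, 508 steps: -3.4 kcal/mol, 49%. In 63 of every 100 steps of this step's class the bond that stands in C3-C8's place is further along at the saddle point than the one in O5-C6's, in 0 the other way round; in 37 the two are level or no call can be made; in this step C3-C8 is the further along. Eight of ten or more of the steps of this step's class keep within 7 points of its median; allow for as much on a next step of the class; less far the more downhill that next step is. At the more reliable ωB97M-V/def2-TZVP the median reaction energy for the 1,3-dipolar cycloaddition of a sulfine to an alkyne would be about -50 kcal/mol in place of -57.5 kcal/mol.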